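Student: When someone quotes the barrier for this loss of dinitrogen, which number do they mean?

Tutor: Let us start with the drawn structure, `C[C@@H:7](c1ncco1)[C:2](=O)[CH:8]=[N+:9]=[N-:3]`. C7 carries a methyl group, a hydrogen and an oxazole ring, and it is bonded to the carbonyl carbon C2. On the other side of C2 sits C8, which bears one hydrogen and the diazo group through N9. To reach `C[C@@H:7](c1ncco1)[CH:8]=[C:2]=O` and `[N:9]#[N:3]`, C7-C2 breaks, C7-C8 forms, and C8-N9 breaks.

What would one say from the structures alone? A forecaster reasoned that a carbon with an extra alkyl substituent should migrate willingly. It thought that the oxazole ring could spread out whatever positive character develops on the migrating carbon. It reasoned that the receiving carbon, bearing only hydrogen, should be open to the incoming group. The forecaster expected dinitrogen to leave easily, but it argued that giving up the conjugation between carbonyl and diazo group and passing through a bridged arrangement would keep the climb from being small. For the reaction energy, the forecaster reasoned that the strong bond of free dinitrogen and the new ketene should outweigh the bonds given up.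

Now an energy needs a convention, and here it is: energies are given in electronic energy at ωB97M-V/def2-TZVP//B3LYP-D3(BJ)/def2-SVP in the gas phase, unless something else is named, and a barrier is counted from the reactant at its lowest located minimum. For this step the calculation gives a barrier in electronic energy above the reactant at its lowest located minimum at ωB97M-V/def2-TZVP//B3LYP-D3(BJ)/def2-SVP in the gas phase that comes to 35.3 kcal/mol. Regarding that climb, the blind forecast of 27.0 kcal/mol for the barrier in electronic energy above the reactant at its lowest located minimum at ωB97M-V/def2-TZVP//B3LYP-D3(BJ)/def2-SVP in the gas phase lies 8.3 kcal/mol under the calculated value. Between the two sides there is a reaction energy in electronic energy between the separate, relaxed molecules of the two sides at ωB97M-V/def2-TZVP//B3LYP-D3(BJ)/def2-SVP in the gas phase that comes to -31.9 kcal/mol. The blind forecast of -21.0 kcal/mol for the reaction energy in electronic energy between the separate, relaxed molecules of the two sides at ωB97M-V/def2-TZVP//B3LYP-D3(BJ)/def2-SVP in the gas phase lies 10.9 kcal/mol over the calculated value.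

The starting point of the count comes next. Counted along the path itself, one finds a barrier in electronic energy above the minimum at the reactant end of the path at ωB97M-V/def2-TZVP//B3LYP-D3(BJ)/def2-SVP in the gas phase that comes to 35.3 kcal/mol.

Then the level of theory: keeping the structures of the saddle point and of the minima on both sides as B3LYP-D3(BJ)/def2-SVP gave them, the barrier in electronic energy above the reactant at its lowest located minimum in the gas phase is 44.5 kcal/mol at B3LYP-D3(BJ)/def2-SVP, 41.5 kcal/mol at B3LYP-D3(BJ)/6-31G(d), 43.6 kcal/mol at PBE0-D3(BJ)/def2-TZVP, 39.8 kcal/mol at ωB97X-D/6-311+G(d,p) and 35.3 kcal/mol at ωB97M-V/def2-TZVP. Taking the shifts one at a time, set against B3LYP-D3(BJ)/def2-SVP, B3LYP-D3(BJ)/6-31G(d)//B3LYP-D3(BJ)/def2-SVP lowers the barrier, counted from the reactant at its lowest located minimum, by 3.1 kcal/mol, both in electronic energy in the gas phase. Next, set against B3LYP-D3(BJ)/def2-SVP, PBE0-D3(BJ)/def2-TZVP//B3LYP-D3(BJ)/def2-SVP moves the barrier, counted from the reactant at its lowest located minimum, by 1.0 kcal/mol, which counts as about the same, both in electronic energy in the gas phase. Further, set against B3LYP-D3(BJ)/def2-SVP, ωB97X-D/6-311+G(d,p)//B3LYP-D3(BJ)/def2-SVP lowers the barrier, counted from the reactant at its lowest located minimum, by 4.7 kcal/mol, both in electronic energy in the gas phase.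

The medium is the remaining setting. For acetonitrile, going from the gas phase to the SMD (solvation model based on density) continuum model of acetonitrile at B3LYP-D3(BJ)/def2-SVP, in electronic energy, moves the barrier, counted from the reactant at its lowest located minimum, by 0.1 kcal/mol, which counts as about the same. For toluene, going from the gas phase to the SMD (solvation model based on density) continuum model of toluene at B3LYP-D3(BJ)/def2-SVP, in electronic energy, moves the barrier, counted from the reactant at its lowest located minimum, by 0.7 kcal/mol, which counts as about the same.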